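The first structure is `CC1(C(N)N)CC1=O`, and with its labels it reads `C[C:1]1([CH:6](N)[NH2:5])[C:9](=O)[CH2:3]1`. As drawn it is a three-membered carbon ring in which one ring carbon is a carbonyl carbon. The ring atoms are C1, C9 and C3. C9 is the carbonyl carbon, C3 is a methylene, and C1 has no hydrogen. Outside the ring C1 bears a methyl group and the carbon C6. C6 bears one hydrogen and two amino groups. One of these two nitrogens is N5, and the other nitrogen has no label. N5 and C9 are not bonded in this drawing: C6 and C1 stand between them.

The labels are carried from one step into the next, so that an atom has one label throughout. Where a molecule has several like atoms, which of them gets the label is our convention, no finding. From the first structure to the last, by the labels: C9-N5 and C9-C6 are there at the end and were not at the start; C9-C1, N5-C6 and C3-C9 were there at the start and are not at the end.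

Questions I want these notes to answer: which bonds change in each step, and what molecule does that give? What do the changing bonds look like at each saddle point? How high is each barrier, and where does the whole chain come out in energy?

Now the first step. In step 1 C9-N5 forms and C9-C1 and N5-C6 break. That gives `C/C(=C\N)CC(N)=O`, with labels `C/[C:1](=[CH:6]\N)[CH2:3][C:9](=O)[NH2:5]`. Reading the drawing: the three-membered ring is gone and the molecule is an open chain. C9 is bonded to C3, to its oxygen and to N5, and this is a primary amide group. C3 is the methylene between C1 and C9. C6 keeps its hydrogen and the unlabelled amino group, and C1-C6 rises to a double bond. C1 keeps its methyl group. The reacting atoms are C9, C1, C6 and N5, and at the saddle point they form a ring of four atoms.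

A barrier counts from the molecule before its step, optimised on its own; all energies are electronic energies, without zero-point or thermal corrections, at B3LYP-D3/TZVP in the gas phase. The energies are the RGD1 data set's own, at B3LYP-D3/TZVP; the set tied each saddle point to its reaction by a trained classifier and reports no path followed from any of them at a DFT level; bond orders and charges are ours, at B3LYP-D3(BJ)/def2-SVP on its geometries. The data set lists step 1 in the opposite direction: there the side told here as the reactant is listed as the product, and the barrier told here is counted from the data set's own energies of the saddle point and of that side.

The calculation gives a barrier of 27.8 kcal/mol for step 1. Reactant and product set side by side give a reaction energy of -45.6 kcal/mol for step 1.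

What do the four bonds look like at this saddle point? Bond orders are Wiberg bond orders in the IAO basis and charges are IAO charges, at B3LYP-D3(BJ)/def2-SVP on the data set's geometries. For the two bonds that break, the computed picture has C9-C1 with a bond order of 0.64 at the saddle point of step 1 and N5-C6 with a bond order of 0.55. The bond that forms shows up as C9-N5 with a bond order of 0.77, and beside it stands C1-C6 with a bond order of 1.07. The optimised geometry has 1.67 Å for C9-C1 and 1.85 Å for N5-C6 and 1.57 Å for C9-N5.

Now the second step, whose reactant is `C/[C:1](=[CH:6]\N)[CH2:3][C:9]([NH2:5])=O`. In step 2 C9-C6 forms and C3-C9 breaks. In the reactant of this step C9 is the amide carbon, bonded to C3, to its oxygen and to N5. The whole amide group changes its carbon partner: in the reactant it sits on C3, in the product on C6. The product is `C=C(C)C(N)C(N)=O`, with labels `C[C:1]([CH:6](N)[C:9](=O)[NH2:5])=[CH2:3]`. Reading the drawing: C6 bears a hydrogen, the amino group, C1 and C9. C3 is a terminal methylene. C3-C1 rises to a double bond, and C1-C6 drops to a single bond. C1 keeps its methyl group, and the amide nitrogen is N5 by its label. Neither drawing of this step has a ring. At the saddle point the reacting atoms C9, C3, C1 and C6 form a ring of four atoms.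

How high is this one? Computed for it is a barrier of 84.5 kcal/mol for step 2. In the other direction there is a reverse barrier of 79.3 kcal/mol for step 2. The two sides of the step come with a reaction energy of 5.1 kcal/mol for step 2.

How do the two bonds to C9 compare at the saddle point? The bond orders found there are C9-C6 with a bond order of 0.53 at the saddle point of step 2 and C3-C9 with a bond order of 0.54. The two carbon-carbon bonds that swap single and double in the drawings appear as C3-C1 with a bond order of 1.23 and C1-C6 with a bond order of 1.18. The geometry shows 1.84 Å for C9-C6 and 1.89 Å for C3-C9.

With the third structure reached, the chain's energies as a whole.

No number here says that a molecule would take this road. Each step stands in the data set as an entry of its own, and we have laid them end to end: one entry's product is the next entry's reactant, and its energies in the two entries agree within 0.05 kcal/mol.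

The opening group is about heights on one common scale and about the two directions out of the middle molecule. On that scale the calculation has the product of step 1 lying 45.6 kcal/mol below the starting molecule. For the two directions: from the product of step 1 the way back is lower than the way on: 73.4 kcal/mol back over step 1's saddle point, 84.5 kcal/mol on over step 2's. As for the top, the highest point of this chain is the saddle point of step 2, 38.9 kcal/mol above the starting molecule.

The other group is about the barriers set against each other, the bookkeeping for one saddle point, and the bottom line. The largest barrier, 84.5 kcal/mol, is step 2's, and no rise to a later saddle point is larger: judged by electronic energy, step 2 is the slowest step of this chain. The bookkeeping: the saddle point of step 2 lies 38.9 kcal/mol above the starting molecule: the product of step 1 lies 45.6 kcal/mol below the starting molecule, and step 2's barrier of 84.5 kcal/mol comes on top of that. And the bottom line: this chain ends 40.5 kcal/mol below the starting molecule.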